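Can you take me through this step, bond by bond: `Fc1cc(F)c[n:9]c1.C[C:4]1(C(F)(F)F)[O:2][O:8]1>>Fc1cc(F)c[n+:9]([O-:2])c1.C[C:4](C(F)(F)F)=[O:8]`?

Gladly, and we begin at the reacting atoms. On the left stands `Fc1cc(F)c[n:9]c1`, a six-membered ring of one nitrogen, N9, and five carbons. N9 bears no substituent, and each of its two ring neighbours is a carbon bearing a hydrogen. The next carbon on each side bears a fluorine, and the ring atom between those two fluorine-bearing carbons is a carbon bearing a hydrogen. The second molecule, `C[C:4]1(C(F)(F)F)[O:2][O:8]1`, is a three-membered ring of C4, O2 and O8: the two oxygens are bonded to each other, and each is bonded to C4. Outside the ring, C4 carries a methyl group and a trifluoromethyl group.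

As drawn, from left to right, this step is an oxidation of a pyridine at nitrogen to its N-oxide by a dioxirane.

Now read the product side. In `Fc1cc(F)c[n+:9]([O-:2])c1`, O2 is bonded to N9 and to nothing else. The drawing gives N9 a formal positive charge and O2 a formal negative charge, and the molecule as a whole is neutral. The second product, `C[C:4](C(F)(F)F)=[O:8]`, is a ketone with no ring, and O8 is its carbonyl oxygen. Comparing the two sides atom by atom, N9-O2 is the new bond. O2-O8 breaks and O2-C4 breaks, and O2 passes from the three-membered ring to N9. O8-C4 rises to a double bond. C4 has four neighbours in the dioxirane and three in the ketone, and O8 has C4 as its sole neighbour.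

The two levels differ in how the energy is computed, not in the structures: the geometries are those of B3LYP-D3(BJ)/def2-SVP; reaction energies are differences between the separate, relaxed molecules of the two sides; electronic energies in the gas phase are used throughout. This step's reaction energy reads -31.7 kcal/mol at B3LYP/def2-SVP and -32.0 kcal/mol at B3LYP-D3(BJ)/def2-SVP: the reaction energy shifts by -0.3 kcal/mol. In this class, with 36 steps counted, the median shift is -0.7 kcal/mol, with eight of ten between -1.3 kcal/mol and -0.3 kcal/mol; among those counted, this step lies at the upper end of that span. Given a further step of the class, take 0.7 kcal/mol off the value at B3LYP/def2-SVP, and the result estimates that step's reaction energy at B3LYP-D3(BJ)/def2-SVP; 0.6 kcal/mol is the margin, as far as that span reaches from the median; what the margin covers is the shift's spread among the counted steps, not the error of either level; in this class the margin exceeds half of the median shift (0.6 kcal/mol against 0.7 kcal/mol): eight of ten counted steps shift the same way, by anything from -1.3 kcal/mol to -0.3 kcal/mol, so the rule gives the direction rather than the size. Applied to this step, the rule turns -31.7 kcal/mol into -32.4 kcal/mol (less 0.7 kcal/mol), against -32.0 kcal/mol at B3LYP-D3(BJ)/def2-SVP, a gap of 0.4 kcal/mol, inside the margin; if the 0.7 kcal/mol is left out, the gap comes to 0.3 kcal/mol, which is less: this step fares better without the rule.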